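`C[C@H]1[O:3][C@H:1]2C[C@@:4]12C`

A: Start with what sits on the reacting atoms. C1 carries H1 and the ring oxygen O3, and it is joined to a ring methylene and to C4. C4 carries a methyl group, shares that same methylene, and is joined to the ring carbon that bears the second methyl group. That carbon is the other neighbour of O3.

B: And the ring system?

A: Two small rings share one edge: a three-membered ring of carbon atoms and a four-membered ring holding an oxygen atom. The step as drawn is `C[C@H]1[O:3][C@H:1]2C[C@@:4]12C>>C[C@H]1[O+:3]=[C-:1]C[C@H:4]1C`.

B: Read the bonds off that for me.

A: The shared edge, C1-C4, breaks. C1-H1 breaks as well and C4-H1 forms, so H1 moves from one ring-fusion carbon to the other. O3-C1 rises to a double bond as drawn, with a formal plus charge on O3 and a formal minus charge on C1.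

B: What is left of the rings?

A: One five-membered ring is left. It runs through O3, C1, the methylene, C4 and the carbon with the second methyl group. C1 now has two neighbours, O3 and the methylene. C4 keeps its methyl group and gains H1. The carbon with the second methyl group takes part in none of these changes.

B: What would one expect from the structures alone?

A: The forecaster reasoned that the step was a carbene insertion into a carbon-hydrogen bond run backwards. It argued that this direction carried a large thermodynamic debt, and that the barrier would have to pay for it.

B: And the sequence of events?

A: The forecaster expected C1-C4 to stretch first, as the weakest bond present. It pictured C1 as partly stabilised by the oxygen during that stretch. H1 should swing from C1 to C4 only once the ring had opened substantially. The path should therefore run in two stages, cleavage and then hydrogen transfer. The transition state should be late, since it should resemble the costly product.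

B: Then walk the path. What are the energies and bond orders counted on?

A: Unless something else is named, an energy here is an electronic energy at B3LYP-D3(BJ)/def2-SVP in the gas phase, and a barrier is counted from the minimum at the reactant end of the path. Bond orders are Wiberg bond orders in the IAO basis. For the atoms around H1, at 27% of the stretch of the path in which the bonds change the electronic energy at B3LYP-D3(BJ)/def2-SVP in the gas phase is 53.3 kcal/mol above the minimum at the reactant end of the path, with C4-H1 at 1.56 Å (bond order 0.19), C1-H1 at 1.21 Å (0.72), C1-C4 at 1.86 Å (0.67).

B: Where is the top, and how high?

A: The transition state comes at 40% of the stretch of the path in which the bonds change. The saddle point carries a barrier of 58.7 kcal/mol in electronic energy above the minimum at the reactant end of the path at B3LYP-D3(BJ)/def2-SVP in the gas phase. Beside it stands a barrier of 57.0 kcal/mol in electronic energy above the minimum at the reactant end of the path at ωB97M-V/def2-TZVP//B3LYP-D3(BJ)/def2-SVP in the gas phase.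

B: Set the height against the forecast.

A: The blind forecast of 52.0 kcal/mol for the barrier in electronic energy above the minimum at the reactant end of the path at B3LYP-D3(BJ)/def2-SVP in the gas phase lies 6.7 kcal/mol under the calculated value.

B: And the position of the saddle?

A: The blind forecast that the transition state would be late does not hold: judged by how far the bond changes have come, the transition state is central.

B: What about the sequence of the bond changes?

A: The forecast that C1-C4 would change before C1-H1 along the path stays open: the calculation does not settle it.

B: How many stages are there?

A: The forecast that the path would run in two stages does not hold: the path runs in one stage.

B: Show me the same atoms at the last point of the stretch.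

A: For those atoms, at 100% of the stretch of the path in which the bonds change the electronic energy at B3LYP-D3(BJ)/def2-SVP in the gas phase is 36.2 kcal/mol above the minimum at the reactant end of the path, with C4-H1 at 1.12 Å (bond order 0.89), C1-H1 at 2.05 Å (0.03), C1-C4 at 2.15 Å (0.08). At 100% of that stretch the path is not yet at its end: the energy there lies 27.2 kcal/mol above the minimum at the product end of the path. The step has a reaction energy of 9.0 kcal/mol in electronic energy between the minima at the two ends of the path at B3LYP-D3(BJ)/def2-SVP in the gas phase.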